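`CCC[C:6]1=[C:1](C#N)[C:4](=[O:7])[C:9](=[O:8])[O:10]1`

A propyl chain sits on C6 and a cyano group on C1 in the reaction `CCC[C:6]1=[C:1](C#N)[C:4](=[O:7])[C:9](=[O:8])[O:10]1>>CCC[C:6]([C:1](C#N)=[C:4]=[O:7])=[O:10].[C-:9]#[O+:8]`, and C1 and C6 share the ring's carbon-carbon double bond. As drawn, from left to right, this step is a loss of carbon monoxide from a furan-2,3-dione to an alpha-oxoketene. The reactant `CCC[C:6]1=[C:1](C#N)[C:4](=[O:7])[C:9](=[O:8])[O:10]1` is a ring of five atoms, four carbons and one oxygen. In it, O10 links C6 to C9, C9 carries the carbonyl oxygen O8, and C4, bonded to C9 and C1, carries the carbonyl oxygen O7. The product side holds two molecules and no ring. In the open-chain molecule `CCC[C:6](=[O:10])[C:1](=[C:4]=[O:7])C#N`, C6 is a ketone carbon bearing O10, and C1 is joined to the ketene unit made up of C4 and O7. The other molecule, `[C-:9]#[O+:8]`, consists of C9 and O8 alone, with a negative formal charge on C9 and a positive one on O8. Two bonds are gone, O10-C9 and C9-C4, and no new bond joins a pair of atoms that were unbonded in the reactant. O10-C6 rises to a double bond, C4-C1 rises to a double bond, C1-C6 drops to a single bond, and C9-O8 rises to a triple bond. Only the level of the energy changes: the geometries are those of B3LYP-D3(BJ)/def2-SVP; the comparison is of electronic energies in the gas phase; each reaction energy is taken between the separate, relaxed molecules of the two sides. From B3LYP/def2-SVP to B3LYP-D3(BJ)/def2-SVP this step's reaction energy goes from 19.8 kcal/mol to 23.2 kcal/mol; the shift is +3.4 kcal/mol. Over 350 counted steps of this class, the shift has its median at +3.0 kcal/mol; +2.6 kcal/mol to +3.2 kcal/mol holds eight of ten; this step is among those counted and lies over that span. Given a further step of the class, the estimate of the reaction energy at B3LYP-D3(BJ)/def2-SVP is the value at B3LYP/def2-SVP plus 3.0 kcal/mol, give or take 0.4 kcal/mol, that span's farthest reach from its median; such a margin covers the move from one level to the other and says nothing of the error left at the second. On this step: 19.8 kcal/mol plus 3.0 kcal/mol gives 22.8 kcal/mol; the value computed at B3LYP-D3(BJ)/def2-SVP is 23.2 kcal/mol, a gap of 0.4 kcal/mol, inside the margin; a step beyond the span's end nearer the median can still lie inside the margin, which is the span's longer side. On the same geometries the more reliable ωB97M-V/def2-TZVP gives this step a reaction energy of +15.4 kcal/mol.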